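Which bonds change in this azide step, and what margin do I keep on a further step of the same class?

Start with the groups at the reacting atoms in `CC(=O)OC[C:7]1=[CH:2]CCC[C@H:9]1[N:4]=[N+:8]=[N-:1]>>CC(=O)OC[C:7]1=[CH:9]CCC[C@@H:2]1[N:1]=[N+:8]=[N-:4]`: C9 carries one hydrogen and the azide group, bound through N4, and its ring neighbour C7 carries a methylene branch that ends in the acetate ester, while C2, joined to C7 by the ring double bond, carries one hydrogen.

The step drawn here, read from left to right, is a [3,3]-sigmatropic shift of an allylic azide (Winstein rearrangement).

The two sides of this step are mirror images of one molecule, which a drawing without stereo marks does not show: the step is degenerate.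

Each side is a cyclohexene: a six-membered carbon ring with one double bond, an azide group on a ring carbon and an acetate ester on a branch. On the left, N4 is the azide nitrogen bound to carbon, N8 carries the formal positive charge and N1 is the terminal nitrogen with the formal negative charge. On the right, N1 is the nitrogen bound to carbon and N4 is the terminal nitrogen with the formal negative charge. N1-C2 forms as the new bond, and N4-C9 breaks. C9-C7 rises to a double bond, and C7-C2 drops to a single bond. The stereocentre is C9 on the left and C2 on the right.

All energies are electronic energies in the gas phase; reaction energies are differences between the reactant and the product, each at its lowest located minimum; only the level of the energy changes: the geometries are those of B3LYP-D3(BJ)/def2-SVP.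

From M06-2X/def2-TZVP to ωB97M-V/def2-TZVP this step's reaction energy goes from -0.4 kcal/mol to -0.2 kcal/mol, a shift of +0.2 kcal/mol.

In this class, with 108 steps counted, the shift has its median at -0.7 kcal/mol; -1.0 kcal/mol to -0.1 kcal/mol holds eight of ten; this step, not one of those counted, lies over that span.

As to a further step of the class, the estimate of the reaction energy at ωB97M-V/def2-TZVP is the value at M06-2X/def2-TZVP less 0.7 kcal/mol, with a margin of 0.6 kcal/mol, that span's farthest reach from its median; that margin is on the change of level alone.

On this step: -0.4 kcal/mol less 0.7 kcal/mol gives -1.1 kcal/mol, where ωB97M-V/def2-TZVP gives -0.2 kcal/mol; 0.9 kcal/mol apart, outside the margin.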